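Look at the two partners, and take the groups around the reacting atoms. In `C1CC1[N+:4](=[CH2:7])[O-:3]`, N4 carries a three-membered carbon ring, and its other two neighbours are O3 and the methylene end C7. In `C1C[CH:2]=[CH:8]1`, the four-membered ring holds the double bond between C2 and C8, and each of these carbons has one hydrogen and one ring methylene group as its neighbours. N4 is drawn with a plus charge and O3 with a minus charge. Now put the partners together: `C1CC1[N+:4](=[CH2:7])[O-:3].C1C[CH:2]=[CH:8]1>>C1CC1[N:4]1[CH2:7][C@H:8]2CC[C@H:2]2[O:3]1`.

As drawn, from left to right, this step is a 1,3-dipolar cycloaddition of a nitrone to an alkene.

What must change? C7-C8 forms, and O3-C2 forms. C7-N4 drops to a single bond, and so does C8-C2. The reacting atoms make a ring of five atoms at the transition state, with an endo shape. The drawn product keeps the four-membered ring and the three-membered ring.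

So how high is the saddle point on the way there? And when you change the kind of energy you quote, what becomes of that height?

Let us fix the convention: unless something else is named, barriers are counted from the separated molecules and given in electronic energy, in the gas phase, at ωB97M-V/def2-TZVP//B3LYP-D3(BJ)/def2-SVP. For the bare electronic energy, the calculation has a barrier of 14.8 kcal/mol above the separated molecules, in electronic energy at ωB97M-V/def2-TZVP//B3LYP-D3(BJ)/def2-SVP in the gas phase. What happens with zero-point energy? Next comes a barrier of 16.3 kcal/mol above the separated molecules, in electronic energy with zero-point energy at ωB97M-V/def2-TZVP//B3LYP-D3(BJ)/def2-SVP in the gas phase.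

And enthalpy? The enthalpy of activation is the enthalpy difference between the transition state and the separated reactants, so it takes in the electronic energy, the vibrational and thermal terms, and the pressure-volume term. Here you read a barrier of 15.6 kcal/mol above the separated molecules, in enthalpy at ωB97M-V/def2-TZVP//B3LYP-D3(BJ)/def2-SVP in the gas phase. Set beside the bare energy, the barrier, counted from the separated molecules, moves by 0.8 kcal/mol when enthalpy takes the place of electronic energy at B3LYP-D3(BJ)/def2-SVP in the gas phase: the two values count as about the same.

What about free energy? The computed value is a barrier of 28.4 kcal/mol above the separated molecules, in free energy (harmonic, 1 atm) at ωB97M-V/def2-TZVP//B3LYP-D3(BJ)/def2-SVP in the gas phase. Seen as a shift, the barrier, counted from the separated molecules, rises by 13.6 kcal/mol when free energy (harmonic, 1 atm) takes the place of electronic energy at B3LYP-D3(BJ)/def2-SVP in the gas phase.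

Suppose you give the low modes their own treatment: what then? You arrive at a barrier of 28.7 kcal/mol above the separated molecules, in free energy (low modes after Grimme, 1 atm) at ωB97M-V/def2-TZVP//B3LYP-D3(BJ)/def2-SVP in the gas phase.

One setting remains, the standard state. With the harmonic treatment, the calculation places the saddle point at a barrier of 26.5 kcal/mol above the separated molecules, in free energy (harmonic, 1 M) at ωB97M-V/def2-TZVP//B3LYP-D3(BJ)/def2-SVP in the gas phase. With the low-mode treatment, you read a barrier of 26.8 kcal/mol above the separated molecules, in free energy (low modes after Grimme, 1 M) at ωB97M-V/def2-TZVP//B3LYP-D3(BJ)/def2-SVP in the gas phase.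

Every one of these numbers belongs to the one saddle point. And where does the step lead?

The step has a reaction energy that comes to -36.8 kcal/mol between the minima at the two ends of the path, in electronic energy at ωB97M-V/def2-TZVP//B3LYP-D3(BJ)/def2-SVP in the gas phase. The path also has a reaction energy that comes to -32.5 kcal/mol between the minima at the two ends of the path, in electronic energy at B3LYP-D3(BJ)/def2-SVP in the gas phase.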